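The bonds to be made and broken are those between the labelled atoms of the reaction as drawn: `C1CC1[N+:3](=[CH2:4])[O-:6].FC(F)(F)[N:2]=[CH2:7]>>FC(F)(F)[N:2]1[O:6][N:3](C2CC2)[CH2:4][CH2:7]1`. As drawn, from left to right, this step is a 1,3-dipolar cycloaddition of a nitrone to an imine. This way round is one of two ways in which these two partners could add; calculation alone does not settle which way such partners take in an experiment. C4-C7 and O6-N2 are the two bonds that form. C4-N3 drops to a single bond, and C7-N2 drops to a single bond. The nitrone brings N3, which carries a formal positive charge and has three partners: the cyclopropyl group, the methylene carbon C4 through a double bond, and O6 through a single bond. O6 carries a formal negative charge and has no other partner. The imine brings C7, a methylene carbon with two hydrogens and a double bond to N2. Besides C7, N2 has one partner, the trifluoromethyl group. In the product, N2, O6, N3, C4 and C7 make up a five-membered ring, with O6 between the two nitrogens. Neither N3 nor O6 carries a formal charge there. The transition state has the exo shape, the trifluoromethyl group on N2 pointing away from N3. A barrier is counted from the separated molecules; the barriers told here are electronic energies, all at B3LYP-D3(BJ)/def2-SVP; the geometries are those optimised in the gas phase, and a solvent model enters by single-point energies on them. This step's barrier stands at 5.5 kcal/mol in the gas phase and at 5.4 kcal/mol in a conductor-like polarizable continuum model of acetonitrile; the shift with the change of medium is -0.1 kcal/mol. Looking at all 63 counted steps of this class, the median shift of the barrier is +3.7 kcal/mol; eight of ten lie between +2.4 kcal/mol and +4.8 kcal/mol; this step, itself not counted, lies below that span; like most steps that carry a note of their own, this step was left out of the count. Should a further step of the class come up, its barrier in the gas phase plus 3.7 kcal/mol stands for the one in the conductor-like model of acetonitrile, the margin being 1.3 kcal/mol, the span's greatest distance from the median; that margin is on the change of medium alone. For the step at hand, 5.5 kcal/mol plus 3.7 kcal/mol gives 9.2 kcal/mol, while the conductor-like model of acetonitrile gives 5.4 kcal/mol, so that 3.8 kcal/mol lies between the two, outside the margin; with nothing added the gap would be 0.1 kcal/mol: on this step the rule does worse than leaving the barrier as it is.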